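In case A, `[c:5]12[cH:7]cccn2c([cH:4][c:9]1-[c:1]1[n:8]c(=O)[nH]c(=O)[n:3]1[CH3:2])C(c1ccc(Br)cc1)=O`, a six-membered ring of three nitrogen and three carbon atoms, with two carbonyl groups and one ring nitrogen bearing hydrogen, is joined by the single bond C1-C9 to the five-membered ring of a fused pair; that ring shares a bridgehead nitrogen with a six-membered ring and also carries a benzoyl group with bromine at the far ring position. In case B, `[n:13]1([c:12]2c(c(C)[n:10]1)C(CC(C)([CH2:18]2)C)=O)-[c:14]1[c:16](ccc(C)[cH:17]1)[CH3:15]`, a five-membered ring with the bonded nitrogen atoms N10 and N13 is fused to a six-membered ring holding a ketone and a carbon with two methyl groups, and N13-C14 joins it to a benzene ring with two methyl groups. Each shows the passage of two linked aromatic rings through a common plane. In both, the bond links a five-membered ring to a six-membered ring, between two carbons in case A and between a nitrogen and a carbon in case B. Behind energies and geometries stands a neural network potential named OrbMol v2. The four atoms flanking each axis decide what must pass what. Next to the axis of case A, N8 is bare, N3 bears a methyl group, C4 bears a hydrogen and C5 belongs to a fused ring. Around N13-C14 of case B, C12 belongs to a fused ring, N10 is bare, C16 bears a methyl group and C17 bears a hydrogen. Both axes carry the same set of neighbours, namely one bare ring nitrogen, one atom with a methyl group, one carbon with a hydrogen and one fused-ring carbon; the difference lies in their distribution, with the methyl group and the bare nitrogen on the same ring in case A and on opposite rings in case B. At the top of the barrier N3 of case A faces C4 and N8 faces C5. Going through the plane brings C12 of case B past C17 and N10 past C16. In this passage the methyl group of case A meets a ring hydrogen, whereas the methyl group of case B meets a bare nitrogen and the hydrogen on C17 meets the fused ring. A single saddle point was computed in each molecule, and others may exist. Geometry comes first for case A, energy after it. The twist of one ring against the other of case A reads 1° at the top of the barrier, against about 30° in the starting form and about 30° in the final form. At the top of the barrier the dihedral angle N3-C1-C9-C5 of case A comes to 179°. H2 lies on the methyl group of N3, and H4 lies on C4. Where N3 of case A passes C4, the nearest approach is H2···H4 at 2.08 Å. H7 lies on the ring carbon bonded to C5. Where N8 of case A passes C5, the nearest approach is N8···H7 at 2.23 Å. C1-C9 of case A is 1.46 Å at all three points. The angle N8-C1-C9 of case A is 117° in the starting form, 116° at the top of the barrier and 117° in the final form. Numbers mean gas-phase electronic energy, counted from the first minimum. Rotation through the plane costs a barrier of 2.0 kcal/mol for case A. Each barrier comes from one starting conformer only. The end minus the start of case A comes to 0.5 kcal/mol, and the two count as level. The same sequence follows for case B. At the top of the barrier the angle between the two ring planes of case B comes to 8°; it is about 60° in the starting form and about 65° in the final form. The torsion C12-N13-C14-C16 of case B measures 169° at the top of the barrier. H18 lies on the ring carbon bonded to C12, and H17 lies on C17. At the top of the barrier, where C12 of case B meets C17, H18···H17 is down to 1.81 Å. H15 lies on the methyl group of C16. At the top of the barrier, where N10 of case B meets C16, N10···H15 is down to 2.49 Å. N13-C14 of case B goes from 1.43 Å in the starting form to 1.44 Å at the top of the barrier and to 1.43 Å in the final form. The angle N13-C14-C16 of case B is 120° in the starting form, 122° at the top of the barrier and 120° in the final form. The potential approximates ωB97M-V in def2-TZVPD. Passage through this geometry takes a climb of 9.3 kcal/mol to the saddle point for case B. The end minus the start of case B is 0.4 kcal/mol, too little to call one the lower. Case A passes over a barrier 7.3 kcal/mol lower than that of case B. The axis of case A joins two carbons, that of case B joins a nitrogen and a carbon, and the rings and their remote groups differ as well. These are different molecules, so a gap in barrier need not come from the axis alone.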